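Let us start at the board with the bonds. We draw `CCC#[C:9][C:3]#[N:8]` on the left and `CCC#[C:9][N+:8]#[C-:3]` on the right. On the left C9, the alkyne carbon, is joined to C3 of the cyano group, and C3 carries a triple bond to N8. On the right C9 is joined to N8, which now bears a formal positive charge, and C3 sits at the end of the chain with a formal negative charge. Two things have to happen: C9-N8 forms, and C9-C3 breaks. The ethyl group and the alkyne are drawn alike on both sides. The three reacting atoms C9, C3 and N8 form a ring of three atoms at the transition state. Which other reactions change the same bonds, and what can they tell us about this one before we look at its own calculation?

What makes these reactions one class: C9-N8 forms, C9-C3 breaks, and C3-N8 changes its bond order; one reactant molecule; the data set of Grambow, Pattanaik and Green, computed anew at B3LYP-D3(BJ)/def2-SVP. Nothing else is shared by rule. The numbers of the class are counted over 49 of the reactions of this class from the data set of Grambow, Pattanaik and Green that we have computed anew, drawn by lot, each with a path of our own that joins its two ends.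

Before we write an energy on the board, we fix the convention: energies are given in electronic energy at ωB97M-V/def2-TZVP//B3LYP-D3(BJ)/def2-SVP in the gas phase, unless something else is named, and a barrier is counted from the minimum at the reactant end of the path. How high do these barriers lie? Counted over that sample, we find a median barrier of the class of 58.4 kcal/mol in electronic energy above the minimum at the reactant end of the path. Toward the bottom of the distribution stands a 10th-percentile barrier of the class of 50.4 kcal/mol. The median is our anchor; it is a number of the sample, and it is not this reaction's barrier.

What does the card say for our own molecule, then? We write it as it comes: the class card's estimate of 58.4 kcal/mol for the barrier in electronic energy above the minimum at the reactant end of the path at ωB97M-V/def2-TZVP//B3LYP-D3(BJ)/def2-SVP in the gas phase, made without this reaction, came out 5.2 kcal/mol too low. How good is such a card in its own sample? The test that we have is a mean absolute error of 6.3 kcal/mol for the card's own estimate of the barrier in electronic energy (the median of the other members), each member left out in turn.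

Now we turn to the reaction's own energies. For the climb from the cyano compound to the saddle point, the calculation finds a barrier of 63.6 kcal/mol in electronic energy above the minimum at the reactant end of the path at ωB97M-V/def2-TZVP//B3LYP-D3(BJ)/def2-SVP in the gas phase. And where does the product end lie? From one end of the path to the other we get a reaction energy of 25.9 kcal/mol in electronic energy between the minima at the two ends of the path at ωB97M-V/def2-TZVP//B3LYP-D3(BJ)/def2-SVP in the gas phase. As for the place of the saddle point on the path, the saddle point is early.

That leaves the geometry of the three-atom ring. How long are the two bonds at the saddle points of the sample? For the forming bond we have a median C9-N8 length of 1.85 Å at the transition states of the class, with a 10th-percentile C9-N8 length of 1.74 Å. For the breaking bond we have a median C9-C3 length of 1.80 Å, with a 90th-percentile C9-C3 length of 2.01 Å. We use these medians in the same way as the barrier. For the forming bond, the class card's estimate of 1.85 Å for C9-N8 at the transition state, made without this reaction, came out 0.13 Å too long. For the breaking bond, the class card's estimate of 1.80 Å for C9-C3 at the transition state, made without this reaction, came out 0.31 Å too long. The optimised saddle point of our own reaction has C9-N8 at 1.72 Å and C9-C3 at 1.49 Å at the transition state.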